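Which bonds does the reaction `N#CC[N:4]=[N+:5]=[N-:6].CC(=O)N(C)[CH:2]=[CH2:7]>>CC(=O)N(C)[C@@H:2]1[N:4](CC#N)[N:5]=[N:6][CH2:7]1` make and break, and what stands at the atoms that react? As drawn, from left to right, this step is a 1,3-dipolar cycloaddition of an azide to an alkene. N4-C2 forms between the substituted end of the azide and the alkene carbon that carries the amide nitrogen, and N6-C7 forms between the terminal azide nitrogen and the methylene end of the alkene. No bond breaks outright: C2-C7 drops to a single bond, and N4-N5 drops to a single bond. The azide is drawn with a cyanomethyl group on N4, a formal positive charge on N5 and a formal negative charge on N6; the product carries neither charge. The alkene is an enamide: C2 bears one hydrogen and the nitrogen of an amide, and that nitrogen also carries a methyl group and an acetyl group. C7 is a methylene carbon. In the product, a five-membered ring runs through N4, N5, N6, C7 and C2, with a double bond between N5 and N6. C2 is a stereocentre there, bonded to N4, C7, hydrogen and the amide nitrogen, and it is drawn in one configuration. All barriers rest on electronic energies from B3LYP-D3(BJ)/def2-SVP; each barrier stands above the separated molecules; nothing was optimised in a solvent model: the gas-phase geometries are kept, and the energy in such a model is computed on them as they are. In a conductor-like polarizable continuum model of acetonitrile this step's barrier is 10.4 kcal/mol; in the SMD (solvation model based on density) continuum model of acetonitrile it is 8.7 kcal/mol: the change of model shifts the barrier by -1.7 kcal/mol. In the class as counted, 647 steps, the median of the shifts is -1.4 kcal/mol, and -1.7 kcal/mol to -1.0 kcal/mol is the span of eight in ten; this step belongs to those counted and lies at the lower edge of that span. When a further step of the class is taken up, take 1.4 kcal/mol off the value in the conductor-like model of acetonitrile, and the result estimates that step's barrier in the SMD model of acetonitrile; the margin on that is 0.4 kcal/mol, the farthest that the span runs from its median; the margin tells how well the one model's barrier can stand in for the other's, nothing on either model's accuracy. This step's barrier by the rule is 10.4 kcal/mol less 1.4 kcal/mol, which is 9.0 kcal/mol, beside 8.7 kcal/mol computed in the SMD model of acetonitrile; the gap, 0.3 kcal/mol, lies inside the margin; had nothing been taken off, 1.7 kcal/mol would lie between the two. On the same geometries the more reliable ωB97M-V/def2-TZVP puts this step's gas-phase barrier 7.3 kcal/mol higher than B3LYP-D3(BJ)/def2-SVP does.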